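The bonds to make and break stand in `C[C:2](=O)[O:1]/[CH:6]=[N:7]/c1ccco1>>C[C:2](=O)[N:7](c1ccco1)[CH:6]=[O:1]`: N7-C2 forms and O1-C2 breaks. C2, with its methyl group and its carbonyl oxygen, travels from O1 to N7. At C6 the drawing swaps the two links: C6-O1 rises to a double bond and C6-N7 drops to a single bond. O1 ends as the formyl oxygen on C6, and N7 ends with three carbon neighbours: C2, C6 and a carbon of the five-membered ring. The methyl group on C2 and that ring look the same at both ends.

The step drawn here, read from left to right, is a Mumm rearrangement.

How high is the climb for this transfer? One saddle point can be quoted as several numbers, so which kind of energy is being quoted? And from which starting point is the count made?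

What follows is electronic energy at ωB97M-V/def2-TZVP on geometries from B3LYP-D3(BJ)/def2-SVP in the gas phase wherever nothing else is named, with each barrier counted from the reactant at its lowest located minimum. The saddle point comes out with a barrier of 22.4 kcal/mol in electronic energy above the reactant at its lowest located minimum at ωB97M-V/def2-TZVP//B3LYP-D3(BJ)/def2-SVP in the gas phase. With zero-point energy included, it stands at a barrier of 21.7 kcal/mol in electronic energy with zero-point energy above the reactant at its lowest located minimum at ωB97M-V/def2-TZVP//B3LYP-D3(BJ)/def2-SVP in the gas phase. Enthalpy places it at a barrier of 21.4 kcal/mol in enthalpy above the reactant at its lowest located minimum at ωB97M-V/def2-TZVP//B3LYP-D3(BJ)/def2-SVP in the gas phase.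

The next number is the one that fixes the rate of a step: the cost of reaching the saddle point once heat and disorder are both weighed at a set temperature. For this transfer the calculation has a barrier of 22.4 kcal/mol in free energy (harmonic, 1 atm) above the reactant at its lowest located minimum at ωB97M-V/def2-TZVP//B3LYP-D3(BJ)/def2-SVP in the gas phase. Going from electronic energy to free energy (harmonic, 1 atm) at B3LYP-D3(BJ)/def2-SVP in the gas phase moves the barrier, counted from the reactant at its lowest located minimum, by 0.0 kcal/mol, which counts as about the same. The Grimme treatment of the low modes yields a barrier of 22.2 kcal/mol in free energy (low modes after Grimme, 1 atm) above the reactant at its lowest located minimum at ωB97M-V/def2-TZVP//B3LYP-D3(BJ)/def2-SVP in the gas phase. A change of standard state then brings a barrier of 22.4 kcal/mol in free energy (harmonic, 1 M) above the reactant at its lowest located minimum at ωB97M-V/def2-TZVP//B3LYP-D3(BJ)/def2-SVP in the gas phase on the harmonic route. The same change brings a barrier of 22.2 kcal/mol in free energy (low modes after Grimme, 1 M) above the reactant at its lowest located minimum at ωB97M-V/def2-TZVP//B3LYP-D3(BJ)/def2-SVP in the gas phase on the Grimme route.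

What happens when the zero is moved? The minimum at the reactant end of the path is a starting point of its own, and counted from it the saddle point has a barrier of 22.0 kcal/mol in electronic energy above the minimum at the reactant end of the path at ωB97M-V/def2-TZVP//B3LYP-D3(BJ)/def2-SVP in the gas phase.

Where does the step lead? The calculation finds a -11.7 kcal/mol reaction energy in electronic energy between the minima at the two ends of the path at B3LYP-D3(BJ)/def2-SVP in the gas phase. The reaction has a -11.4 kcal/mol reaction energy in electronic energy between the minima at the two ends of the path at ωB97M-V/def2-TZVP//B3LYP-D3(BJ)/def2-SVP in the gas phase.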